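What exactly is made and what is lost when these two molecules become one?

Begin with the groups on the labelled atoms, which you can read straight off the drawing: `C[N+:6](=[CH2:4])[N-:8]C(=O)c1ccccc1.OC[C:5]#[CH:2]>>C[N:6]1[CH2:4][CH:2]=[C:5](CO)[N:8]1C(=O)c1ccccc1`. The step drawn here, read from left to right, is a 1,3-dipolar cycloaddition of an azomethine imine to an alkyne.

Take the azomethine imine, `[CH2:4]=[N+:6](C)[N-:8]C(=O)c1ccccc1`, atom by atom. C4 is a methylene end, doubly bonded to N6. N6 carries a methyl group and the formal positive charge. N8, singly bonded to N6, carries the formal negative charge and a benzoyl group, attached through its carbonyl carbon.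

The other molecule on the left, `[CH:2]#[C:5]CO`, is an alcohol with a terminal alkyne. A triple bond joins C2 and C5. C2 carries one hydrogen, and C5 carries a hydroxymethyl group.

On the right stands one molecule, `C[N:6]1[CH2:4][CH:2]=[C:5](CO)[N:8]1C(=O)c1ccccc1`, and it holds a five-membered ring. The ring atoms, in order, are N6, C4, C2, C5 and N8.

Two new bonds make that ring. C4-C2 forms between the methylene end and the terminal alkyne carbon. N8-C5 forms between the nitrogen bearing the benzoyl group and the carbon bearing the hydroxymethyl group. The benzoyl and hydroxymethyl groups therefore stand on neighbouring ring atoms.

No bond breaks in the drawing. C4-N6 drops to a single bond. C2-C5 drops from a triple bond to a double bond, and this double bond lies inside the ring. Neither N6 nor N8 carries a formal charge on the right.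

The energies are electronic, in the gas phase; by reaction energy is meant the difference between the separate, relaxed molecules of the two sides; only the level of the energy changes: the geometries are those of B3LYP-D3(BJ)/def2-SVP. This step's reaction energy is -59.0 kcal/mol at B3LYP/def2-SVP and -68.4 kcal/mol at B3LYP-D3(BJ)/def2-SVP: the reaction energy shifts by -9.4 kcal/mol. For this class (137 counted steps), shifts run from -9.4 kcal/mol to -6.8 kcal/mol in eight cases of ten, with a median of -7.9 kcal/mol; among those counted, this step lies at the lower end of that span. On a further step of the class, the reaction energy at B3LYP-D3(BJ)/def2-SVP is estimated as the one at B3LYP/def2-SVP less 7.9 kcal/mol, usually to within 1.5 kcal/mol, that span's farthest reach from its median; it is the shift's spread that the margin measures: how near either level comes to the true value is another matter. For this step the rule yields -59.0 kcal/mol less 7.9 kcal/mol, that is -66.9 kcal/mol; at B3LYP-D3(BJ)/def2-SVP the calculation gives -68.4 kcal/mol; 1.5 kcal/mol apart, inside the margin.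

How often such an estimate holds was counted on some computed cases of the class; for further cases it may hold less often.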